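`COC(=O)[C:4]1=[C:3]([N+](=O)[O-])[CH2:7][N:6]=[N:2][CH2:9]1`

A nitro group sits on C3 and a methyl ester group on C4, the two carbons of the ring double bond. Each of these carbons has a methylene carbon as its ring neighbour: C7 beside C3, C9 beside C4. Each methylene carbon is bonded to a ring nitrogen, N6 to C7 and N2 to C9. The reaction as drawn is `COC(=O)[C:4]1=[C:3]([N+](=O)[O-])[CH2:7][N:6]=[N:2][CH2:9]1>>COC(=O)[C:4]([C:3]([N+](=O)[O-])=[CH2:7])=[CH2:9].[N:6]#[N:2]`.

The step drawn here, read from left to right, is a retro-Diels-Alder loss of dinitrogen from a 3,6-dihydropyridazine to a diene.

What stands on the left? One molecule, a six-membered ring in which the two nitrogens are neighbours.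

What stands on the right? Two molecules. One is the diene `[CH2:9]=[C:4]([C:3](=[CH2:7])[N+](=O)[O-])C(=O)OC`, an open chain of C7, C3, C4 and C9 with a methylene end at C7 and another at C9. The other is dinitrogen, `[N:6]#[N:2]`, made of N6 and N2 alone.

Which bonds are gone? C7-N6 breaks and C9-N2 breaks, and the ring opens at both places. No pair of atoms that stands apart on the left is bonded on the right.

Which bonds change their drawn order? C7-C3 rises to a double bond. C4-C9 rises to a double bond. C3-C4 drops to a single bond. N2-N6 rises to a triple bond.

The geometries come from B3LYP-D3(BJ)/def2-SVP and stay the same at both levels; the energies are electronic, in the gas phase; each reaction energy is taken between the separate, relaxed molecules of the two sides. The reaction energy of this step is -32.8 kcal/mol at B3LYP-D3(BJ)/def2-SVP, -39.7 kcal/mol at ωB97M-V/def2-TZVP; the shift is -6.9 kcal/mol. In this class, with 345 steps counted, shifts run from -6.5 kcal/mol to -3.4 kcal/mol in eight cases of ten, with a median of -5.0 kcal/mol; among those counted, this step lies under that span. As to a further step of the class, take 5.0 kcal/mol off the value at B3LYP-D3(BJ)/def2-SVP, and the result estimates that step's reaction energy at ωB97M-V/def2-TZVP, allowing 1.6 kcal/mol (how far that span reaches from its median); the margin tells how well the one level can stand in for the other in this class, not how accurate either is. On this step: -32.8 kcal/mol less 5.0 kcal/mol gives -37.8 kcal/mol, where ωB97M-V/def2-TZVP gives -39.7 kcal/mol, 1.9 kcal/mol away, outside the margin.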